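The step as drawn is `C[C:2]1=[C:5](c2ccoc2)[CH2:7][S:6](=O)(=O)[CH2:9]1>>C[C:2]([C:5](c1ccoc1)=[CH2:7])=[CH2:9].O=[S:6]=O`. Two groups stand on the double bond between C2 and C5: a methyl group on C2 and a furan ring on C5, joined through a furan carbon that has no bond to the furan oxygen. Next to those carbons, C7 and C9 are methylene carbons, and each of them is bonded to the sulfur S6, which carries two oxygens. The step drawn here, read from left to right, is a cheletropic loss of sulfur dioxide from a 3-sulfolene to a diene. S6, C7, C5, C2 and C9 make up a ring of five atoms. The product side holds two separate molecules: an open-chain diene whose backbone of four carbons runs C7, C5, C2, C9, and sulfur dioxide, built around S6. The C7-S6 bond breaks and the C9-S6 bond breaks, which opens the ring and frees the sulfur with its two oxygens. No pair of atoms that stood apart in the reactant ends up bonded. The bonding among the four carbons is redrawn instead: C7-C5 rises to a double bond, C2-C9 rises to a double bond, and C5-C2 drops to a single bond. A reaction energy is the difference between the separate, relaxed molecules of the two sides; the energies are electronic, in the gas phase; only the level of the energy changes: the geometries are those of B3LYP-D3(BJ)/def2-SVP. This step's reaction energy is 20.1 kcal/mol at M06-2X/def2-TZVP and 20.3 kcal/mol at ωB97M-V/def2-TZVP: a shift of +0.2 kcal/mol. In this class, with 493 steps counted, the median shift is +0.8 kcal/mol, with eight of ten between +0.4 kcal/mol and +1.5 kcal/mol; among those counted, this step lies under that span. For a further step of this class, the class's rule gives its reaction energy at ωB97M-V/def2-TZVP as the one at M06-2X/def2-TZVP plus 0.8 kcal/mol, allowing 0.7 kcal/mol, that span's farthest reach from its median; such a margin covers the move from one level to the other and says nothing of the error left at the second. For this step the rule yields 20.1 kcal/mol plus 0.8 kcal/mol, that is 20.9 kcal/mol, where ωB97M-V/def2-TZVP gives 20.3 kcal/mol; 0.6 kcal/mol apart, inside the margin; since the margin is the span's longer side, a step beyond the end nearer the median can still lie inside it.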